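`C[N+:8](=[CH2:2])[CH2-:9].N#CC[CH:3]=[CH2:6]`

One group is exchanged: the alkene partner carries a cyanomethyl group on C3 in one reaction and a methyl group on C3 in the other. The dipole `C=[N+]([CH2-])C` stays as it is in both. For the cyanomethyl member the reaction is drawn as `C[N+:8](=[CH2:2])[CH2-:9].N#CC[CH:3]=[CH2:6]>>C[N:8]1[CH2:2][CH2:6][C@@H:3](CC#N)[CH2:9]1`, and the methyl member differs from it in the alkene alone, `C=CC`.

What can be read from the drawing? C2-C6 and C9-C3 form, and the product ring has five atoms: N8, C2, C6, C3 and C9. C6-C3 and C2-N8 each drop to a single bond. C3 gains one of the new bonds, so the exchanged group stands directly on a reacting atom. Three things stay open. Does the exchange touch the barrier, and in which direction? What happens to the new bond at C3? Does the new bond at C6, one atom away from the group, respond as well?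

The barrier comes first, and it needs a convention: the level is ωB97M-V/def2-TZVP//B3LYP-D3(BJ)/def2-SVP in the gas phase, the energies are given in electronic energy and a barrier is counted from the separated molecules, unless something else is named. In the calculation, from the methyl member to the cyanomethyl member the barrier in electronic energy above the separated molecules at ωB97M-V/def2-TZVP//B3LYP-D3(BJ)/def2-SVP in the gas phase goes down by 4.0 kcal/mol, from 1.0 kcal/mol to -3.0 kcal/mol.

What do the two transition states look like? Each has a ring of five reacting atoms and is endo in shape. The group stands on C3, and the bond to inspect next is C9-C3. C9-C3 at the transition state of the cyanomethyl member, 2.51 Å, is longer than that bond at the transition state of the methyl member, 2.47 Å. And C2-C6, at the other end of the alkene, measured against C9-C3 within each member? C2-C6 at the transition state of the cyanomethyl member, 2.47 Å, is shorter than C9-C3, 2.51 Å, while C2-C6 at the transition state of the methyl member, 2.50 Å, and C9-C3, 2.47 Å, are about the same.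

A length is a distance, though, and how far has each bond actually come? The measure for that is bond order: the bond orders are of Wiberg's kind, in the IAO basis, at B3LYP-D3(BJ)/def2-SVP. At the transition state of the cyanomethyl member, C2-C6 and C9-C3 are about equally far along, and C9-C3 and C2-C6 are about equally far along at the transition state of the methyl member.

Where do these saddle points lie on the path? The transition state is early in both members, and the two members are about the same in the mean share of their change in bond order that the two forming bonds have made and the synchronicity, all at the transition state.

Where does the step end? The reaction energy in electronic energy between the separate, relaxed molecules of the two sides at ωB97M-V/def2-TZVP//B3LYP-D3(BJ)/def2-SVP in the gas phase for the cyanomethyl member, -75.8 kcal/mol, is lower than that for the methyl member, -73.4 kcal/mol.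

One check remains, at the level of the geometries. The barrier in electronic energy above the separated molecules at B3LYP-D3(BJ)/def2-SVP in the gas phase for the cyanomethyl member, -6.8 kcal/mol, is lower than that for the methyl member, -2.1 kcal/mol.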